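What happens to the bonds in the step `CC[CH:3]=[N+:2]=[N-:9].CCN(C)[C:8]#[N:7]>>CCN(C)[C:8]1=[N:7][N:9]=[N:2][C@@H:3]1CC`, and how high is its barrier?

The bonds change in a ring of five atoms: C3, N2, N9, N7 and C8. As drawn, from left to right, this step is a 1,3-dipolar cycloaddition of a diazo compound to a nitrile. Partner A is `CC[CH:3]=[N+:2]=[N-:9]`, which bears N2, C3 and N9, and partner B is `CCN(C)[C:8]#[N:7]`, which bears N7 and C8. N9 is the terminal nitrogen of partner A and is bonded only to N2, which carries a formal positive charge, while N9 carries a formal negative charge. C3, at the other end of that chain, bears an ethyl group and a hydrogen. In partner B, N7 is bonded only to C8, and C8 also bears a nitrogen with a methyl and an ethyl group. Two bonds form, C3-C8 and N9-N7, so carbon joins carbon and nitrogen joins nitrogen. None breaks as drawn. C3-N2 drops to a single bond, and C8-N7 drops to a double bond.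

Do these changes come in one stage or in two? Along the path the bonds change in one stage. The saddle point shows lengths of 2.08 Å for C3-C8 and 2.34 Å for N9-N7 at the transition state. The path ends with C3-C8 at 1.51 Å at the product end of the path and N9-N7 at 1.40 Å.

Charges are IAO charges and bond orders are Wiberg bond orders in the IAO basis. How far has each new bond come at the saddle point? C3-C8 has made 39% of its change in bond order at the transition state, and N9-N7 has made 22% of its change in bond order. At the transition state, N9-N7 is less advanced than C3-C8. What of the bonds already present in the ring? The saddle point has a C3-N2 bond order of 1.20 at the transition state, a C8-N7 bond order of 2.40 and an N2-N9 bond order of 2.38. Where does this point lie between the two ends? The two forming bonds have made 31% of their change in bond order on average, and the saddle point is early.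

Which partner gives electrons? Partner A has given up 0.20 e of charge at the transition state, and partner B has taken up 0.20 e of charge at the transition state. On partner A, the calculation starts from N9 with a charge of -0.20 e at the reactant end of the path and reaches N9 with a charge of -0.01 e at the transition state. On partner B, the atom that meets N9 starts from N7 with a charge of -0.34 e at the reactant end of the path and reaches N7 with a charge of -0.39 e at the transition state. How do the frontier orbitals of the separate molecules compare? Here the gap from the HOMO of partner A to the LUMO of partner B at B3LYP-D3(BJ)/def2-SVP, 6.7 eV, is larger than the gap from the HOMO of partner B to the LUMO of partner A at B3LYP-D3(BJ)/def2-SVP, 5.4 eV.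

Now the energies. Unless something else is named, an energy here is a free energy (harmonic, 1 atm) at B3LYP-D3(BJ)/def2-SVP in the gas phase, and a barrier is counted from the separated molecules. What does it cost to bend each partner into shape? The electronic distortion energy of partner A at B3LYP-D3(BJ)/def2-SVP in the gas phase, 17.7 kcal/mol, is larger than that of partner B, 15.7 kcal/mol. Set against these costs stands an electronic interaction energy of -17.6 kcal/mol between the two distorted partners at the transition state at B3LYP-D3(BJ)/def2-SVP in the gas phase. The 17.7 kcal/mol of electronic energy to distort partner A, the 15.7 kcal/mol of electronic energy to distort partner B and the electronic interaction energy of -17.6 kcal/mol between them add up to the barrier of 15.8 kcal/mol in electronic energy above the separated molecules at B3LYP-D3(BJ)/def2-SVP in the gas phase.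

How high is the barrier in free energy? In the calculation, on the geometries optimised at B3LYP-D3(BJ)/def2-SVP, the saddle point's and those of the minima on both sides, the barrier in free energy (harmonic, 1 atm) above the separated molecules in the gas phase comes to 30.7 kcal/mol at B3LYP-D3(BJ)/def2-SVP, 33.5 kcal/mol at M06-2X/6-311+G(d,p), 31.9 kcal/mol at PBE0-D3(BJ)/def2-TZVP and 33.4 kcal/mol at ωB97M-V/def2-TZVP. Where does the step end? For the whole step, the calculation gives a -8.4 kcal/mol reaction energy in free energy (harmonic, 1 atm) between the separate, relaxed molecules of the two sides at B3LYP-D3(BJ)/def2-SVP in the gas phase.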